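Here is the step, and read it slowly: `[Rh+:4]<-1<-2<-3<-4([N:1](C(c5[cH:5]cc(nc5)NC5CC5)=O)OC)(<-[c]5([c-]4(C)[c]3(C)[c]1(C)[c]52C)C)[O:3]C(=[O:2])C>>[Rh+:4]<-1<-2<-3<-45(<-[O:3]=C([OH:2])C)([N:1](C(=O)c6[c:5]5cc(NC5CC5)nc6)OC)<-[c-]5(C)[c]1(C)[c]2([c]4(C)[c]35C)C`

Start at the far end of the starting complex, at the cyclopropyl ring. It hangs on an amino nitrogen, and that nitrogen sits on a pyridine ring, on the carbon beside the ring nitrogen. Go round the ring away from the ring nitrogen, pass the next carbon, and you reach C5, which carries H5. The neighbouring ring carbon bears a carbonyl group, and the amide nitrogen N1 follows, with its methoxy group, bonded to the metal. At the start Rh4 holds pentamethylcyclopentadienyl and acetate. O3 is the acetate oxygen on the metal, and O2 is the acetate oxygen that hangs free. Arrows in the drawing mark atoms through which ligands lend electrons to the metal, and arrows from neighbouring carbons stand together for one side-on hold. The charges drawn on the metal and on its ring cancel, and the complex is neutral.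

Behind both energies and geometries stands OrbMol v2, which is a neural network potential. Now, which atoms move? In the drawing Rh4-C5 and H5-O2 form while C5-H5 breaks. The step is a carbon-hydrogen cleavage at rhodium in which a bound carboxylate takes the hydrogen. Look at the end of the drawing: Rh4, N1, the carbonyl carbon and the ring carbons make a new ring, and O3 stays on the metal as the carbonyl oxygen of acetic acid, with the former H5 on O2. Opening the carboxylate chelate comes before this step and is not in the barrier. This is one step of the cycle, from a complex treated as already formed.

The drawing gives you connections and leaves the shape open. How far does C5 travel towards the metal? Rh4-C5 is 2.66 Å at the start, 2.20 Å at the saddle point and 2.03 Å at the end. And what of the hydrogen in transit? At the start C5-H5 is 1.08 Å, at the saddle point 1.35 Å. At the transition state H5-O2 is 1.35 Å, at the end 0.98 Å. How is it aimed between its partners? The angle C5-H5-O2 is 157° in the transition structure. What happens to the bonds that hold the metal to its other ligands? Rh4-N1 reads 2.03 Å at the transition state, against 2.04 Å at the start and 2.03 Å at the end. Rh4-O3 moves from 2.06 Å through 2.11 Å in the transition structure to 2.19 Å. And how do the ligands sit around the metal? The angle N1-Rh4-C5 is 79° at the saddle point and 79° at the end. The angle O3-Rh4-C5 is 100° in the transition structure.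

OrbMol v2 imitates ωB97M-V/def2-TZVPD; a small network taught at this level on similar steps corrected its electronic energies. Zero-point energy is missing from the electronic energies, and a hydrogen moves in this step. And the energies, what do they say? Gas-phase electronic energy is meant, measured from the first minimum. The step costs a 12.3 kcal/mol barrier. The path was traced from one initial conformer. The second minimum sits 5.0 kcal/mol below the first. From there you face a return barrier of 17.3 kcal/mol.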